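`O=C(C(F)(F)F)[C:6]1=[CH:5][CH2:7][CH2:3]1>>O=C(C(F)(F)F)[C:6]([CH:5]=[CH2:7])=[CH2:3]`

`Fc1c(F)c(F)c([C:6]2=[CH:5][CH2:7][CH2:3]2)c(F)c1F>>Fc1c(F)c(F)c([C:6]([CH:5]=[CH2:7])=[CH2:3])c(F)c1F`

The two reactions drawn here belong to one class: read from left to right, each is an electrocyclic ring opening of a cyclobutene.

The single change between the two structures is the group on C6: a trifluoroacetyl group in the trifluoroacetyl member, a pentafluorophenyl group in the pentafluorophenyl member. The trifluoroacetyl group is joined to C6 through its carbonyl carbon, which also carries the oxygen and a trifluoromethyl group. The pentafluorophenyl group is joined to C6 through one carbon of a benzene ring whose other five carbons each carry a fluorine atom. Each reactant is a cyclobutene, a four-membered carbon ring with one double bond. Round that ring, C6 is double-bonded to C5, C5 is singly bonded to C7, C7 to C3, and C3 to C6. C5 carries one hydrogen, and C7 and C3 carry two each. In both members one bond breaks, C7-C3, and no new bond forms. C5-C6 drops to a single bond, and C7-C5 and C6-C3 each rise to a double bond. The varied group sits on C6, an atom that keeps its three bonded neighbours and stands next to C3, one end of the breaking bond. The products are open-chain dienes: C7 and C3 are methylene ends, C5 and C6 are joined by a single bond, and the group stays on C6.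

Gaps of 1.0 kcal/mol or less are left uncalled; each structure is optimised at B3LYP-D3(BJ)/def2-SVP, and the harmonic frequencies are computed on it at the same level; the zero of both barriers is the reactant at its lowest located minimum; the level and the medium stay the same throughout: B3LYP-D3(BJ)/def2-SVP, in the gas phase; a zero-point-corrected energy holds the electronic energy and the zero-point energy of the harmonic vibrations. The barriers in electronic energy are 34.1 kcal/mol for the trifluoroacetyl member and 36.9 kcal/mol for the pentafluorophenyl member; the trifluoroacetyl member's is the lower by 2.8 kcal/mol. In the zero-point-corrected energy the calculation gives 32.4 kcal/mol for the trifluoroacetyl member and 35.1 kcal/mol for the pentafluorophenyl member; the gap is 2.7 kcal/mol, and the lower barrier is the trifluoroacetyl member's. With the change of the kind of energy the trifluoroacetyl member's barrier moves by -1.7 kcal/mol and the pentafluorophenyl member's by -1.8 kcal/mol; the gap between the two, counted as the pentafluorophenyl member's barrier less the trifluoroacetyl member's, changes from +2.8 kcal/mol to +2.7 kcal/mol, by 0.1 kcal/mol. Taking the counted pairs of the class together, 177 pairs of 120 reactions, a gap moves by 0.1 kcal/mol in the median where a barrier moves by 1.8 kcal/mol (sizes alone), and by 0.3 kcal/mol or less in eight pairs of ten; taken over the 110 pairs whose gap is called in electronic energy: the same order in the zero-point-corrected energy in 109, the other order in none, too close to call in 1; the class's count takes in this pair too. Turning to a further pair of the class, the gap in the zero-point-corrected energy is usually found within 0.3 kcal/mol of the gap in electronic energy; a single barrier is another matter: its median move, 1.8 kcal/mol, is at least twice the gap's, 0.1 kcal/mol; the 0.3 kcal/mol comes from the spread of the gaps' moves and says nothing of the error of the harmonic treatment. This pair's own move of the gap, 0.1 kcal/mol, lies within the 0.3 kcal/mol that covers eight cases of ten; the order of the two holds, with the trifluoroacetyl member the lower in electronic energy as in the zero-point-corrected energy.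

How often such an estimate holds was counted on some computed cases of the class; for further cases it may hold less often.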